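`c1cc([C:5]([CH:8]=[C:6]=[O:2])=[O:3])ccn1.C[C:7]#[CH:10]`

Let us start with the one thing we change: the group on C7. We write the methyl reaction on the board, `c1cc([C:5]([CH:8]=[C:6]=[O:2])=[O:3])ccn1.C[C:7]#[CH:10]>>C[c:7]1[o:3][c:5](-c2ccncc2)[cH:8][c:6](=[O:2])[cH:10]1`. In the methoxy member the alkyne partner is `[CH:10]#[C:7]OC`, with a methoxy group on C7 in place of the methyl group. The other partner, `O=C=CC(=O)c1ccncc1`, stays the same in both members.

Now we place the change relative to the reacting atoms. The group sits directly on an atom that gains a bond: O3-C7 forms at C7. C6-C10 forms at C10, the atom joined to C7 in the triple bond. O3 is the carbonyl oxygen on C5, and C6 is the central carbon of the ketene end.

Two things are open at this point. How high is the barrier in each member? And what does each new bond do at the transition state when the group on C7 changes?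

Before any energy we fix the terms: barriers are counted from the separated molecules; unless something else is named they are given in electronic energy, in the gas phase, at ωB97M-V/def2-TZVP//B3LYP-D3(BJ)/def2-SVP. In the calculation, going from the methyl member to the methoxy member lowers the barrier in electronic energy above the separated molecules at ωB97M-V/def2-TZVP//B3LYP-D3(BJ)/def2-SVP in the gas phase by 10.2 kcal/mol, from 19.2 kcal/mol to 9.0 kcal/mol. For comparison, the barrier in electronic energy above the separated molecules at B3LYP-D3(BJ)/def2-SVP in the gas phase for the methyl member, 11.6 kcal/mol, is higher than that for the methoxy member, 2.1 kcal/mol.

Now we look at the transition states, bond by bond. For this, bond orders are Wiberg bond orders in the IAO basis and charges are IAO charges, at B3LYP-D3(BJ)/def2-SVP. We begin at the atom that carries the group. How far has O3-C7 come? The share of its change in bond order that O3-C7 has made at the transition state of the methoxy member, 2%, is smaller than that at the transition state of the methyl member, 10%. And how far has C6-C10 come, one atom along? The share of its change in bond order that C6-C10 has made at the transition state of the methoxy member, 26%, is smaller than that at the transition state of the methyl member, 37%. Which of the two bonds has moved further within each member? At the transition state of the methyl member, C6-C10 is further along than O3-C7, and C6-C10 is further along than O3-C7 at the transition state of the methoxy member. Where on the path do these saddle points stand? The transition state is early in both members.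

Now the charges, again starting from the atom with the group. The charge on C7 at the transition state of the methoxy member, 0.27 e, is more positive than that at the transition state of the methyl member, 0.16 e. Its neighbour comes next, and the charge on C10 at the transition state of the methyl member, -0.26 e, is more positive than that at the transition state of the methoxy member, -0.33 e. That leaves the other ends of the two new bonds, and there the two members are about the same in the charge on O3 and the charge on C6, all at the transition state.

Where does the step end? With the ring closed, the reaction energy in electronic energy between the separate, relaxed molecules of the two sides at ωB97M-V/def2-TZVP//B3LYP-D3(BJ)/def2-SVP in the gas phase for the methoxy member, -71.4 kcal/mol, is lower than that for the methyl member, -58.1 kcal/mol.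

Does the progress of C6-C10 at the transition state go along with the barrier here?

In this pair the lower barrier in electronic energy above the separated molecules at ωB97M-V/def2-TZVP//B3LYP-D3(BJ)/def2-SVP in the gas phase goes with the smaller share of its change in bond order that C6-C10 has made at the transition state.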